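`Br[c:6]1o[cH:1][cH:7][cH:5]1.Fc1cc(F)cc([CH:4]=[O:2])c1`

Where does the aldehyde carbon land on the furan ring, on C1 or on C6? I start from the two molecules. One is `Br[c:6]1o[cH:1][cH:7][cH:5]1`. C6 carries the bromine and is bonded to the ring oxygen. C1 is the other carbon bonded to that oxygen. C5 is bonded to C6, and C7 is bonded to C1. The other molecule is `Fc1cc(F)cc([CH:4]=[O:2])c1`, with C4 joined to O2 by a double bond.

I write one outcome down: `Br[c:6]1o[cH:1][cH:7][cH:5]1.Fc1cc(F)cc([CH:4]=[O:2])c1>>Fc1cc(F)cc([C@H:4]2[C@H:1]3O[C@:6](Br)([CH:5]=[CH:7]3)[O:2]2)c1`. Two bonds form there, C1-C4 and C6-O2. This pairing is meta. C6 ends up bonded to bromine and two oxygens. The other pairing is ortho, as in `Br[c:6]1o[cH:1][cH:7][cH:5]1.Fc1cc(F)cc([CH:4]=[O:2])c1>>Fc1cc(F)cc([C@H:4]2[C@:6]3(Br)O[C@@H:1]([CH:7]=[CH:5]3)[O:2]2)c1`. There C6-C4 and C1-O2 form. C1 ends up bonded to two oxygens, and C6 to bromine, C4 and one oxygen. In both pairings C4-O2 drops to a single bond. C7-C5 rises to a double bond. C1-C7 and C5-C6 each drop to a single bond. The reacting atoms form a ring of six atoms at each transition state. Each pairing comes as endo and as exo. That gives four paths: exo meta, exo ortho, endo meta, endo ortho.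

I will want bond orders and charges. The charges are IAO charges and the bond orders are of Wiberg's kind, in the IAO basis, at B3LYP-D3(BJ)/def2-SVP. Now I fix my questions. How far have the new bonds come at each transition state? Which barrier is smallest? Do the two new bonds keep pace with each other?

I take the exo pair to begin with. On average the two forming bonds stand at 53% of their change in bond order at the transition state of the exo meta path. Next, on average the two forming bonds stand at 54% of their change in bond order at the transition state of the exo ortho path. Now the endo pair. Here on average the two forming bonds stand at 53% of their change in bond order at the transition state of the endo meta path. Beside it, on average the two forming bonds stand at 53% of their change in bond order at the transition state of the endo ortho path. Placing each saddle point on its path, the calculation finds that the transition state is central in all four paths.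

Now the energies. Energies are given in electronic energy at ωB97M-V/def2-TZVP//B3LYP-D3(BJ)/def2-SVP in the gas phase and a barrier is counted from the separated molecules, unless something else is named. I line the four paths up: in rising order of the barrier in electronic energy above the separated molecules at ωB97M-V/def2-TZVP//B3LYP-D3(BJ)/def2-SVP in the gas phase: the endo ortho path, 22.0 kcal/mol; the endo meta path, 23.1 kcal/mol, and the exo meta path, 23.6 kcal/mol, and the exo ortho path, 23.7 kcal/mol, about the same.

I turn to the two endo paths. The endo ortho path is favoured over the endo meta path, of the paths computed, and the barrier in electronic energy above the separated molecules at ωB97M-V/def2-TZVP//B3LYP-D3(BJ)/def2-SVP in the gas phase of the endo ortho path lies 1.1 kcal/mol below that of the endo meta path. The ortho pairing puts C4 on C6. Now the exo paths beside that one. Here the barrier in electronic energy above the separated molecules at ωB97M-V/def2-TZVP//B3LYP-D3(BJ)/def2-SVP in the gas phase of the exo meta path lies 1.6 kcal/mol above that of the endo ortho path. And the barrier in electronic energy above the separated molecules at ωB97M-V/def2-TZVP//B3LYP-D3(BJ)/def2-SVP in the gas phase of the exo ortho path lies 1.7 kcal/mol above that of the endo ortho path. All four paths span a range of 1.7 kcal/mol between the lowest and the highest value of the barrier in electronic energy above the separated molecules at ωB97M-V/def2-TZVP//B3LYP-D3(BJ)/def2-SVP in the gas phase in the series.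

What about the two sides of each reaction? I note a reaction energy of 1.1 kcal/mol in electronic energy between the separate, relaxed molecules of the two sides at ωB97M-V/def2-TZVP//B3LYP-D3(BJ)/def2-SVP in the gas phase on the exo meta path. Next comes a reaction energy of 1.0 kcal/mol in electronic energy between the separate, relaxed molecules of the two sides at ωB97M-V/def2-TZVP//B3LYP-D3(BJ)/def2-SVP in the gas phase on the exo ortho path. Then I have a reaction energy of 1.3 kcal/mol in electronic energy between the separate, relaxed molecules of the two sides at ωB97M-V/def2-TZVP//B3LYP-D3(BJ)/def2-SVP in the gas phase on the endo meta path. And there is a reaction energy of 0.1 kcal/mol in electronic energy between the separate, relaxed molecules of the two sides at ωB97M-V/def2-TZVP//B3LYP-D3(BJ)/def2-SVP in the gas phase on the endo ortho path.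

Back to the transition states. Do the two new bonds keep pace? In rising order of the synchronicity at the transition state: the endo meta path, 0.78, and the exo meta path, 0.79, about the same; the endo ortho path, 0.90, and the exo ortho path, 0.95, about the same. Which new bond has come further on the endo meta path? At the transition state of the endo meta path, C6-O2 is less advanced than C1-C4.

One more question remains. What charge stands on O2, and on the ring carbon that bonds to it? I read a charge of -0.48 e on O2 at the transition state of the exo meta path beside a charge of 0.22 e on C6. Next stand a charge of -0.45 e on O2 at the transition state of the exo ortho path and a charge of 0.20 e on C1. Then I read a charge of -0.48 e on O2 at the transition state of the endo meta path and a charge of 0.23 e on C6. I end with a charge of -0.46 e on O2 at the transition state of the endo ortho path and a charge of 0.19 e on C1.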